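Two bonds have to be made in `Cl[C:4]#[N+:7][N-:3]c1ccccc1.COC(OC)[C:8]#[CH:5]>>COC(OC)[c:8]1[c:4](Cl)[n:7][n:3](-c2ccccc2)[cH:5]1`: C4-C8 and N3-C5. Bonds already in place take part as well, among them N7-N3, C4-N7 and C8-C5.

In `Cl[C:4]#[N+:7][N-:3]c1ccccc1` the chlorine stands on C4, and C4 is joined by a triple bond to N7, which bears a formal positive charge. N7 is joined to N3, which bears a formal negative charge and carries the phenyl ring. C4 and N3 are thus the two ends of a three-atom unit. In `COC(OC)[C:8]#[CH:5]` C8 carries the carbon with the two methoxy groups, and C8 is joined by a triple bond to C5, the terminal carbon with its hydrogen. The new bonds tie each end of the three-atom unit to one carbon of that triple bond: the chlorine-bearing C4 to C8, and the phenyl-bearing N3 to C5.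

The product `COC(OC)[c:8]1[cH:5][n:3](-c2ccccc2)[n:7][c:4]1Cl` holds a five-membered ring. Its members are C4, N7, N3, C5 and C8, with the chlorine still on C4, the phenyl ring still on N3 and the methoxy-bearing carbon still on C8. The step drawn here, read from left to right, is a 1,3-dipolar cycloaddition of a nitrile imine to an alkyne.

Numbers come next, and two conventions come with them. Throughout, energies are given in electronic energy at B3LYP-D3(BJ)/def2-SVP in the gas phase, unless something else is named, and a barrier is counted from the complex of the two partners. Also, by bond order is meant the Wiberg bond order in the IAO basis, by charge the IAO charge.

Where on the path does the transition state lie? The transition state lies at 20% of the stretch of the path in which the bonds change. The atoms to watch are C4 with C8 and N3 with C5: at 20% of the stretch of the path in which the bonds change the electronic energy at B3LYP-D3(BJ)/def2-SVP in the gas phase is 8.4 kcal/mol above the complex of the two partners, with C4-C8 at 2.37 Å (bond order 0.18), N3-C5 at 2.53 Å (0.14).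

How high is the barrier at that transition state? The calculation finds a barrier in electronic energy above the complex of the two partners at B3LYP-D3(BJ)/def2-SVP in the gas phase that comes to 8.4 kcal/mol. Beside it stands a barrier in electronic energy above the complex of the two partners at ωB97M-V/def2-TZVP//B3LYP-D3(BJ)/def2-SVP in the gas phase that comes to 9.7 kcal/mol.

How far have the bond changes come at the transition state? Judged by how far the bond changes have come at the transition state, 13% on average (under 40% early, over 60% late), the transition state is early; the per cent of the stretch says where it lies on the way, which is another measure. The path has a single stage.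

Where do C4-C8 and N3-C5 stand towards the close of the stretch in which the bonds change? At 97% of the stretch of the path in which the bonds change the electronic energy at B3LYP-D3(BJ)/def2-SVP in the gas phase is 78.0 kcal/mol below the complex of the two partners, with C4-C8 at 1.47 Å (bond order 1.19), N3-C5 at 1.45 Å (1.16).

The point at 97% of that stretch is not the path's end: its energy stands 28.3 kcal/mol above the minimum at the product end of the path. The step carries a -106.3 kcal/mol reaction energy in electronic energy between the minima at the two ends of the path at B3LYP-D3(BJ)/def2-SVP in the gas phase.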